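`C[C:3]#[N+:5][CH2-:1].C[C:4]#[C:9]c1cccc(Cl)c1>>C[C:3]1=[N:5][CH2:1][C:9](c2cccc(Cl)c2)=[C:4]1C` and `[CH:3]#[N+:5][CH2-:1].C[C:4]#[C:9]c1cccc(Cl)c1>>C[C:4]1=[C:9](c2cccc(Cl)c2)[CH2:1][N:5]=[CH:3]1`.

The pair shown is made of two reactions of a single class: from left to right as drawn, a 1,3-dipolar cycloaddition of a nitrile ylide to an alkyne each time.

The single change: C3 carries a methyl group in the methyl member and a hydrogen atom in the hydrogen member. On the left of each reaction stand two separate molecules. One is the nitrile ylide, a chain of C3, N5 and C1 with a carbon-nitrogen triple bond, a formal plus charge on N5 and a formal minus charge on the methylene end C1. The other is the alkyne, the same in both reactions: C4 and C9 are joined by a triple bond, with a methyl group on C4 and a meta-chlorophenyl ring on C9. On the right stands one neutral molecule, a five-membered ring of C3, N5, C1, C9 and C4. Two bonds form, C3-C4 and C1-C9. C4-C9 is a double bond on the right, and the carbon-nitrogen triple bond of the ylide is a double bond there too. Both formal charges are gone, and no bond breaks. The changed group sits directly on C3, an atom whose bonds change, on both sides: at the end of the ylide chain on the left, on a ring carbon on the right, where C3 holds the new bond to C4.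

What is compared throughout is the reaction energy at B3LYP-D3(BJ)/def2-SVP in the gas phase; for both members the reaction energy is taken between the separate, relaxed molecules of the two sides, right-hand side less left-hand side; reactants and products keep the structures optimised at B3LYP-D3(BJ)/def2-SVP, where their harmonic frequencies are computed as well; a difference of 1.0 kcal/mol or less is too close to call; above that, the lower reaction energy is the more negative or less positive one; free energy is meant at 298.15 K, with each molecule as an ideal gas at 1 atm; where two molecules become one, the free motion of two is traded for vibration in one, and the entropy so lost puts the reaction energy in free energy above the electronic one.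

For the reaction energy in electronic energy the calculation returns -91.0 kcal/mol for the methyl member and -89.8 kcal/mol for the hydrogen member; the two differ by 1.2 kcal/mol, with the methyl member the lower.

In free energy the reaction energy of the methyl member is -70.8 kcal/mol and that of the hydrogen member -69.5 kcal/mol: the methyl member is lower in reaction energy by 1.3 kcal/mol.

The difference, the hydrogen member's reaction energy less the methyl member's, is itself a reaction energy: that of a formal exchange, the hydrogen member's reaction run forwards and the methyl member's run backwards.

On going from electronic energy to free energy the reaction energy of the methyl member shifts by +20.2 kcal/mol, the one of the hydrogen member by +20.3 kcal/mol: the difference goes from +1.2 kcal/mol to +1.3 kcal/mol, a change of 0.1 kcal/mol.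

Within the class (175 counted pairs from 187 reactions), a pair's difference changes by a median of 0.4 kcal/mol, against 19.3 kcal/mol for a reaction energy alone, both as sizes; in eight pairs out of ten the change is 0.8 kcal/mol or less; for the 99 pairs that can be ranked in electronic energy, the ranking in free energy is the same in 82, reversed in none and too close to call in 17; this pair was itself counted.

If the pair is a new one of this class, estimate the difference in free energy by the one in electronic energy; eight times out of ten the two lie within 0.8 kcal/mol; in 82 of the 99 ranked pairs the lower member stays the same; for a single reaction energy the median shift is 19.3 kcal/mol, two times the difference's 0.4 kcal/mol or more; the counts compare one setting with the other and give no verdict on the harmonic treatment.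

This pair's own difference changes by 0.1 kcal/mol between the two settings, within the rule's 0.8 kcal/mol; and the methyl member keeps the lower reaction energy from electronic energy to free energy.

How often such an estimate holds was counted on some computed cases of the class; for further cases it may hold less often.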